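The bonds that have to break in `CO[C:4]1=[C:9]([N+](=O)[O-])[C@H:3]2CC[C@@H:1]1[C:2]2=[O:5]>>CO[C:4]1=[CH:1]CC[CH:3]=[C:9]1[N+](=O)[O-].[C-:2]#[O+:5]` are C3-C2 and C1-C2, the two single bonds that tie the carbonyl carbon C2 into the ring system. No bond has to be made between atoms that start apart; what remains is a change of bond order among atoms already joined. C3-C9 rises to a double bond, C4-C1 rises to a double bond, and C9-C4 drops to a single bond. C2-O5, the carbonyl bond of the ketone, becomes the triple bond of carbon monoxide. The step drawn here, read from left to right, is a cheletropic loss of carbon monoxide from a cyclic ketone to a diene.

The reactant is a bicyclic ketone with three bridges between the bridgehead carbons C1 and C3. One bridge is C2 alone, with its oxygen O5. The second runs through C4 and C9, which share the double bond of the reactant; C4 bears the methoxy group and C9 the nitro group. The third consists of two methylene groups. C1 is bonded to C4 and C3 is bonded to C9, so the two bonds to C2 differ in their surroundings: one bridgehead stands next to the methoxy-bearing carbon, the other next to the nitro-bearing carbon. Each bridgehead carries one hydrogen, and each keeps it in the diene. The methoxy group and the nitro group stay on their carbons, and the two methylene groups keep their place in the ring. The ring of `CO[C:4]1=[CH:1]CC[CH:3]=[C:9]1[N+](=O)[O-]` is six-membered. In this diene the double bonds C4-C1 and C3-C9 flank the single bond C9-C4.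

Three questions are open. Where along the stretch of bond change does the transition state lie? Do C3-C2 and C1-C2 change together or one after the other? And how high is the climb from the ketone?

The level is B3LYP-D3(BJ)/def2-SVP in the gas phase and the energies are given in electronic energy, unless something else is named; a barrier is counted from the minimum at the reactant end of the path. Charges are IAO charges and bond orders are Wiberg bond orders in the IAO basis.

The atoms to watch along the path are C2 and its two bridgehead neighbours. In the calculation, 26% into the stretch of the path in which the bonds change, the electronic energy at B3LYP-D3(BJ)/def2-SVP in the gas phase stands at 23.5 kcal/mol above the minimum at the reactant end of the path; C3-C2 is 1.65 Å long (bond order 0.84), C1-C2 is 2.01 Å long (0.58). The next place to look is the top of the energy profile, with the same two bonds in view. On the computed path, 54% into that stretch the energy stands at 34.9 kcal/mol; C3-C2 is 1.99 Å long (bond order 0.45), C1-C2 is 2.27 Å long (0.30). At 54% of that stretch the path is not yet at its end: the energy there lies 25.6 kcal/mol above the minimum at the product end of the path. The step has a reaction energy of 9.3 kcal/mol in electronic energy between the minima at the two ends of the path at B3LYP-D3(BJ)/def2-SVP in the gas phase.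

Where, along the stretch of bond change, is the saddle point? The transition state lies at 54% of the stretch of the path in which the bonds change, and judged by how far the bond changes have come, the transition state is central.

How do the two breaking bonds compare, each by its own progress? C1-C2 reaches half of its change at 40% of the stretch of the path in which the bonds change, and C3-C2 reaches half of its change at 53% of that stretch. In the computed structure, at the transition state, C3-C2 is less advanced than C1-C2. As for the profile, the path has a single stage.

How high, then, is the climb? The calculation gives a barrier of 34.9 kcal/mol in electronic energy above the minimum at the reactant end of the path at B3LYP-D3(BJ)/def2-SVP in the gas phase. Beside it stands a barrier of 38.0 kcal/mol in electronic energy above the minimum at the reactant end of the path at ωB97M-V/def2-TZVP//B3LYP-D3(BJ)/def2-SVP in the gas phase.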